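The methoxy member is `CO/[CH:6]=[CH:8]/[CH2:7][SiH2:2]C>>CO[C@H:6]([CH:8]=[CH2:7])[SiH2:2]C`, and the 4-fluorophenyl member is `C[SiH2:2][CH2:7]/[CH:8]=[CH:6]/c1ccc(F)cc1>>C[SiH2:2][C@H:6](c1ccc(F)cc1)[CH:8]=[CH2:7]`. Taken from left to right as drawn, the one reaction is a 1,3-silyl shift of an allylsilane and so is the other.

Both members share one frame: a methylsilyl group with the silicon atom Si2, and a chain of three carbons, C7, C8 and C6. On the left-hand side of each reaction stands the allylsilane, with Si2 bonded to the methylene carbon C7 and a double bond between C8 and C6. On the right-hand side stands its isomer, in which Si2 is bonded to C6, now a stereocentre, and C8 and C7 make up a terminal vinyl group. Si2-C6 forms and Si2-C7 breaks. As drawn, C7-C8 rises to a double bond and C8-C6 drops to a single bond. The one group that differs stands on C6, an atom whose bonds change: the methoxy member carries a methoxy group there, attached through its oxygen, and the 4-fluorophenyl member carries a 4-fluorophenyl ring, attached through the ring carbon para to fluorine. On the left-hand side this group sits on the alkene carbon C6, with C8 and C7 standing between it and Si2. On the right-hand side it shares C6 with Si2.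

Either member's reaction energy is a difference between the reactant and the product, each at its lowest located minimum: right-hand side less left-hand side; the four reaction energies are computed at B3LYP-D3(BJ)/def2-SVP for the gas phase; lower means further towards the negative; at 1.0 kcal/mol or less apart, two reaction energies are too close to call; neither kind of energy has structures of its own: structures and harmonic frequencies are those of B3LYP-D3(BJ)/def2-SVP; each free energy is that of ideal gases at 1 atm and 298.15 K. The methoxy member's reaction energy in electronic energy amounts to 8.8 kcal/mol, the 4-fluorophenyl member's to 6.2 kcal/mol; the difference comes to 2.6 kcal/mol, and the lower value belongs to the 4-fluorophenyl member. In free energy the reaction energy of the methoxy member is 8.2 kcal/mol and that of the 4-fluorophenyl member 6.3 kcal/mol; the 4-fluorophenyl member's reaction energy is the lower of the two, by 1.9 kcal/mol. Subtracting the methoxy member's reaction energy from the 4-fluorophenyl member's gives the energy of a formal exchange: the 4-fluorophenyl member's reaction forwards, the methoxy member's backwards. Between electronic energy and free energy the shifts in reaction energy are -0.6 kcal/mol for the methoxy member, +0.1 kcal/mol for the 4-fluorophenyl member; that takes the difference from -2.6 kcal/mol to -1.9 kcal/mol: a change of 0.7 kcal/mol. Within the class (241 counted pairs from 183 reactions), this change of the kind of energy shifts a reaction energy by 0.4 kcal/mol and the difference within a pair by 0.4 kcal/mol, median sizes; in eight pairs out of ten the difference changes by at most 0.9 kcal/mol; for the 133 pairs that can be ranked in electronic energy, the ranking in free energy is the same in 111, reversed in none and too close to call in 22; that count includes this pair. Looking ahead to the next pair of this class, estimate the difference in free energy by the one in electronic energy; eight times out of ten the two lie within 0.9 kcal/mol; of the 133 ranked pairs the ranking survives in 111; in this class one reaction energy alone shifts no more than a difference changes: 0.4 kcal/mol against 0.4 kcal/mol in the median; whether the harmonic treatment is right in itself, these counts do not say. Held against that rule, this pair's difference changes by 0.7 kcal/mol, within the rule's 0.9 kcal/mol; and the 4-fluorophenyl member keeps the lower reaction energy from electronic energy to free energy.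

How often such an estimate holds was counted on some computed cases of the class; for further cases it may hold less often.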